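Here is what our forecaster could see, and what it could not. It saw the two structures and the bonds that change, and it saw no number from the calculation. You start from the same place: `C/[C:5](O)=[CH:6]\[CH2:9][NH:1]C>>C[C:5](O)([CH:6]=[CH2:9])[NH:1]C`.

Read the left side with me. N1 carries a methyl group and is joined to C9, and C9 is joined to C6. C6 is double-bonded to C5, and C5 carries a methyl group and a hydroxyl group. What has to happen? N1-C5 forms and C9-N1 breaks. C5-C6 drops to a single bond, and C9-C6 rises to a double bond. The methylamino group moves from C9 to C5, and the reacting atoms N1, C9, C6 and C5 make a ring of four atoms at the transition state.

From the structures alone, what would you say? The forecaster reasoned that a thermal shift through a four-membered ring would be unfavourable for the orbitals, and it judged that passage a costly one. The forecaster argued that the hydroxyl group on C5 should make C5 a good site to receive the nitrogen. The transition state might then take on some ion-pair character. The methyl group on C5 should add a little further help. Even so, the forecaster judged that the climb would stay hard with no solvent to carry separated charge.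

What about the two ends of the path? The forecaster reasoned that losing the enol and the internal double bond would be roughly balanced by a carbon bearing both oxygen and nitrogen. That balance should put the two ends close in energy, and it should place the transition state near the middle of the path. Both partial bonds would then be long and comparable. The forecaster reasoned that the new bond to the more substituted carbon would form later, so N1-C5 should come out slightly longer than C9-N1.

Now to the calculation. What follows is electronic energy at ωB97M-V/def2-TZVP on geometries from B3LYP-D3(BJ)/def2-SVP in the gas phase wherever nothing else is named, with each barrier counted from the minimum at the reactant end of the path. What lies between the two ends? The path has a single stage. The optimised structure at the top of that path shows a single imaginary frequency of 590i cm-1. Which bonds carry that motion? N1-C5 makes up 15% of the stretching of the two forming and breaking bonds in the imaginary mode, and C9-N1 makes up 85% of the stretching of the two forming and breaking bonds in the imaginary mode.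

How high is that top? The calculation gives a barrier of 67.5 kcal/mol in electronic energy above the minimum at the reactant end of the path at ωB97M-V/def2-TZVP//B3LYP-D3(BJ)/def2-SVP in the gas phase. The blind forecast of 42.0 kcal/mol for the barrier in electronic energy above the minimum at the reactant end of the path at ωB97M-V/def2-TZVP//B3LYP-D3(BJ)/def2-SVP in the gas phase lies 25.5 kcal/mol under the calculated value.

Next, the geometry. Take the bond that must break: the optimised structures show a C9-N1 distance of 1.46 Å at the reactant end of the path and a C9-N1 distance of 1.77 Å at the transition state. The forecast of 2.05 Å for C9-N1 is 0.28 Å longer than the calculated value. For the new bond, you read an N1-C5 distance of 1.45 Å at the product end of the path and an N1-C5 distance of 1.69 Å at the transition state. The forecast of 2.15 Å for N1-C5 is 0.46 Å longer than the calculated value.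

How far have the bonds come at that point? Charges are IAO charges and bond orders are Wiberg bond orders in the IAO basis, at B3LYP-D3(BJ)/def2-SVP. The pair that forms and breaks carries an N1-C5 bond order of 0.72 at the transition state and a C9-N1 bond order of 0.65. The other two bonds on the list show a C5-C6 bond order of 1.06 and a C9-C6 bond order of 1.28. Put as progress, N1-C5 has made 70% of its change in bond order, and C9-N1 has made 36% of its change in bond order. The guess that N1-C5 would form later and come out longer than C9-N1 does not hold: N1-C5 is further along and is the shorter of the two. On average the two forming and breaking bonds stand at 53% of their change in bond order. The blind forecast that the transition state would be central holds: the transition state is central.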